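`O=[N+]([O-])c1ccc(-[c:3]2[o:2][c:7](=O)[n:6](C3CC3)[n:8]2)cc1`

Look first at the ring on the left of the step. C3 carries a para-nitrophenyl group, N6 carries a cyclopropyl group, and C7 carries a carbonyl oxygen. O2 links C3 to C7, and N8 links C3 to N6. This ring has five members. Here is the step as drawn: `O=[N+]([O-])c1ccc(-[c:3]2[o:2][c:7](=O)[n:6](C3CC3)[n:8]2)cc1>>O=[C:7]=[O:2].O=[N+]([O-])c1ccc([C:3]#[N+:8][N-:6]C2CC2)cc1`

The step drawn here, read from left to right, is a loss of carbon dioxide from a 1,3,4-oxadiazol-2(3H)-one to a nitrile imine.

What has to change? C3-O2 breaks and N6-C7 breaks, in the same step. C7 leaves with O2 and its carbonyl oxygen as carbon dioxide. C3, N8 and N6 remain as a chain, drawn with a triple bond between C3 and N8 and a negative charge on N6.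

What would you expect from these structures alone? The forecaster reasoned that carbon dioxide was an unusually stable molecule to gain. The forecaster judged that the nitrile imine was the high-energy price for it. The forecaster expected a clearly uphill reaction in electronic energy. The forecaster thought the two ring substituents would help only slightly. The forecaster reasoned that the ring's bonding would have to go before the new pi systems of the fragments were established. It expected a barrier somewhat above the reaction energy, since the nitrile imine would be only partly developed at the saddle point.

Now you need a convention: unless something else is named, an energy here is an electronic energy at ωB97M-V/def2-TZVP on geometries from B3LYP-D3(BJ)/def2-SVP in the gas phase and a barrier is counted from the reactant at its lowest located minimum. How high is the saddle point? The calculation gives a 63.2 kcal/mol barrier in electronic energy above the reactant at its lowest located minimum at ωB97M-V/def2-TZVP//B3LYP-D3(BJ)/def2-SVP in the gas phase. The blind forecast of 42.0 kcal/mol for the barrier in electronic energy above the reactant at its lowest located minimum at ωB97M-V/def2-TZVP//B3LYP-D3(BJ)/def2-SVP in the gas phase turned out 21.2 kcal/mol too low.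

Is that the only number you can call the barrier? Walk through the kinds of energy one at a time. Next on the ladder comes a 59.9 kcal/mol barrier in electronic energy with zero-point energy above the reactant at its lowest located minimum at ωB97M-V/def2-TZVP//B3LYP-D3(BJ)/def2-SVP in the gas phase.

The enthalpy of activation is the enthalpy of the saddle point minus that of the reactant. Going from electronic energy to enthalpy at B3LYP-D3(BJ)/def2-SVP in the gas phase lowers the barrier, counted from the reactant at its lowest located minimum, by 2.5 kcal/mol. That step of the ladder gives a 60.7 kcal/mol barrier in enthalpy above the reactant at its lowest located minimum at ωB97M-V/def2-TZVP//B3LYP-D3(BJ)/def2-SVP in the gas phase.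

And free energy? The harmonic treatment yields a 58.3 kcal/mol barrier in free energy (harmonic, 1 atm) above the reactant at its lowest located minimum at ωB97M-V/def2-TZVP//B3LYP-D3(BJ)/def2-SVP in the gas phase. Treating the low modes separately yields a 58.9 kcal/mol barrier in free energy (low modes after Grimme, 1 atm) above the reactant at its lowest located minimum at ωB97M-V/def2-TZVP//B3LYP-D3(BJ)/def2-SVP in the gas phase. Switch the standard state and you read a 58.3 kcal/mol barrier in free energy (harmonic, 1 M) above the reactant at its lowest located minimum at ωB97M-V/def2-TZVP//B3LYP-D3(BJ)/def2-SVP in the gas phase and a 58.9 kcal/mol barrier in free energy (low modes after Grimme, 1 M) above the reactant at its lowest located minimum at ωB97M-V/def2-TZVP//B3LYP-D3(BJ)/def2-SVP in the gas phase.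

From where do you count? The minimum at the reactant end of the path is a starting point of its own, and from there you find a 63.2 kcal/mol barrier in electronic energy above the minimum at the reactant end of the path at ωB97M-V/def2-TZVP//B3LYP-D3(BJ)/def2-SVP in the gas phase.

Where does the step lead? The path ends with a 47.4 kcal/mol reaction energy in electronic energy between the minima at the two ends of the path at ωB97M-V/def2-TZVP//B3LYP-D3(BJ)/def2-SVP in the gas phase. The geometry method gives a 40.9 kcal/mol reaction energy in electronic energy between the minima at the two ends of the path at B3LYP-D3(BJ)/def2-SVP in the gas phase. The separated products show a 52.3 kcal/mol reaction energy in electronic energy between the separate, relaxed molecules of the two sides at ωB97M-V/def2-TZVP//B3LYP-D3(BJ)/def2-SVP in the gas phase. The blind forecast of 22.0 kcal/mol for the reaction energy in electronic energy between the separate, relaxed molecules of the two sides at ωB97M-V/def2-TZVP//B3LYP-D3(BJ)/def2-SVP in the gas phase turned out 30.3 kcal/mol too low.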